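Where on its path does the saddle point of this step lie, `O=[N+]([O-])c1cccc(-[n:1]2[n:7][n:9][c:4](-c3ccccc3)[n:6]2)c1>>O=[N+]([O-])c1cccc([N-:1][N+:6]#[C:4]c2ccccc2)c1.[N:7]#[N:9]`?

Let us begin with the bonds. Two bonds have to break, C4-N9 and N1-N7. No new bond forms between atoms that start apart. C4-N6 and N7-N9 stay in place, and each ends as a triple bond in the drawn products. The step drawn here, read from left to right, is a loss of dinitrogen from a 2,5-disubstituted tetrazole to a nitrile imine.

Now let us take the structures slowly, from the left of the arrow. The reactant holds a five-membered ring of four nitrogens and one carbon. Walk round that ring from the nitrogen that carries a substituent: N1 is bonded to N7, N7 to N9, N9 to C4, C4 to N6, and N6 back to N1. N1 bears an aryl group, a phenyl ring with a nitro group in the meta position to the bond that joins it to N1. C4 bears a plain phenyl group. N6, N7 and N9 bear no substituent at all. N7 stands next to N1 and N9 stands next to C4, so the two bonds that break are the two that tie this pair of nitrogens to the rest of the ring.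

Each breaking bond therefore ends at a ring atom with a group on it: C4-N9 at the carbon with the phenyl group, N1-N7 at the nitrogen with the aryl group.

Now cross the arrow. One molecule has become two. N7 and N9 leave as dinitrogen, `N#N`. What stays behind is an open chain of three atoms, N1, N6 and C4, drawn as `O=[N+]([O-])c1cccc([N-:1][N+:6]#[C:4]c2ccccc2)c1`. The aryl group remains on N1, which now carries a formal negative charge. N6 sits in the middle of the chain with a formal positive charge, and it is triply bonded to C4 as drawn. C4 still bears its phenyl group. The nitro group and both benzene rings stand on the right of the arrow just as they stood on the left.

With the atoms in place, the question can be put exactly. How far have C4-N9 and N1-N7 come at the saddle point, and where does this step stand among others of its class?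

A bond's progress is the share made of its change in Wiberg bond order from end to end of the path; the energies, electronic, in the gas phase, at B3LYP-D3(BJ)/def2-SVP, count from the minimum at the reactant end of the path. The barrier comes to 36.4 kcal/mol, the reaction energy to +14.9 kcal/mol. The saddle point has C4-N9 at 1.78 Å (bond order 0.53) and N1-N7 at 2.22 Å (bond order 0.28). There the two breaking bonds have come 69% of their way on the mean; in its class, 74 steps computed alike, the median is 68% and eight of ten lie between 67% and 71%: this step lies inside that span. Halved at the median of their reaction energies, +20.4 kcal/mol, these steps show a median of 68% at the saddle points of the less uphill half and of 69% in the other half: within a point of each other: in this class the two halves do not part; this step is of the less uphill half. Beside two other classes computed alike, from the most downhill on, each with its median reaction energy and the median of how far the bonds have come at its saddle points: 123 steps of the kind a 1,3-dipolar cycloaddition of an azomethine ylide to an alkyne: -67.2 kcal/mol, 21%; 162 steps of the kind a [3,3]-sigmatropic rearrangement of an allylic cyanate or thiocyanate to an isocyanate or isothiocyanate: -29.8 kcal/mol, 38%; this step's own class, 74 steps: +20.4 kcal/mol, 68%. Within 3 points of the median of this step's class: there lie eight of ten or more of its steps, and so much a next step of the class has to allow for.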